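`C[Si](C)(C)C[C:3](=O)[O:9]/[CH:5]=[CH:2]\[CH:7]=[N:6]\C>>C[Si](C)(C)C[C:3](=O)[N:6](C)/[CH:7]=[CH:2]\[CH:5]=[O:9]`

`C/[N:6]=[CH:7]/[CH:2]=[CH:5]\[O:9][C:3](=O)C1CC1>>C[N:6](/[CH:7]=[CH:2]\[CH:5]=[O:9])[C:3](=O)C1CC1`

Each of the two reactions drawn here, read from left to right, is a 1,5-shift of an acyl group from oxygen to nitrogen.

The single change between the two structures is the group on C3: the (trimethylsilyl)methyl member carries a (trimethylsilyl)methyl group there, and the cyclopropyl member carries a cyclopropyl group. C3 is the acyl carbon, an atom that gains one bond and loses another, and the group sits directly on it. In the (trimethylsilyl)methyl member, a methylene carbon joins C3 to the silicon atom, which bears three methyl groups. The cyclopropyl group is a three-membered carbon ring, attached through one of its atoms. Each reactant is an enol ester and an imine within one chain: O9 stands on C5, C5 is double-bonded to C2, C2 is joined to C7, and C7 is double-bonded to N6, which bears a methyl group. In both reactions N6-C3 forms and O9-C3 breaks. Along the chain, C7-C2 rises to a double bond, C5-O9 rises to a double bond, N6-C7 drops to a single bond and C2-C5 drops to a single bond. Each product is an amide at N6, with C3 as its carbonyl carbon, and an aldehyde at the other end of the chain, with C5 and O9 as its carbonyl group.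

The zero of both barriers is the reactant at its lowest located minimum; the kind of energy and the medium stay the same throughout: electronic energy, in the gas phase; two barriers that lie 1.0 kcal/mol or less apart count as too close to call; each structure is the one optimised at B3LYP-D3(BJ)/def2-SVP, whatever the level of its energy.

At B3LYP-D3(BJ)/def2-SVP, the (trimethylsilyl)methyl member has a barrier of 13.7 kcal/mol and the cyclopropyl member one of 12.3 kcal/mol: the two lie 1.4 kcal/mol apart, and the cyclopropyl member has the lower barrier.

At ωB97M-V/def2-TZVP the barrier is 16.7 kcal/mol for the (trimethylsilyl)methyl member and 14.3 kcal/mol for the cyclopropyl member; the cyclopropyl member's is the lower by 2.4 kcal/mol.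

With the change of level the (trimethylsilyl)methyl member's barrier moves by +3.0 kcal/mol and the cyclopropyl member's by +2.0 kcal/mol; taken as the cyclopropyl member's barrier less the (trimethylsilyl)methyl member's, the gap is -1.4 kcal/mol at B3LYP-D3(BJ)/def2-SVP and -2.4 kcal/mol at ωB97M-V/def2-TZVP, a move of 1.0 kcal/mol.

Over 171 counted pairs, made of 150 reactions of this class, by size, the median move is 2.8 kcal/mol for a barrier and 0.5 kcal/mol for a gap, and eight gaps of ten move by 1.2 kcal/mol or less; of the 104 pairs whose gap is called at B3LYP-D3(BJ)/def2-SVP, the order is kept at ωB97M-V/def2-TZVP by 94, turned round by none and too close to call for 10; the count holds this pair too.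

Where a further pair of the class comes in, carry the gap over from B3LYP-D3(BJ)/def2-SVP to ωB97M-V/def2-TZVP unchanged and allow 1.2 kcal/mol, which covers eight cases of ten; the barriers themselves move at least twice as far: 2.8 kcal/mol in the median against 0.5 kcal/mol; what is counted is how the change of level carries through a pair, not the error of either level.

For this pair the gap's move is 1.0 kcal/mol: within the 1.2 kcal/mol of eight in ten; the order of the two holds, with the cyclopropyl member the lower at B3LYP-D3(BJ)/def2-SVP as at ωB97M-V/def2-TZVP.

How often such an estimate holds was counted on some computed cases of the class; for further cases it may hold less often.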